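How much does the barrier of this step depend on the kind of calculation, and what do I allow for on a next step of its class?

Start with what the drawing puts on the reacting atoms: `C[c:9]1[n:3][n:2][n:6](-c2ccc(-c3cccc(Cl)c3)cc2)[n:5]1>>C[C:9]#[N+:5][N-:6]c1ccc(-c2cccc(Cl)c2)cc1.[N:3]#[N:2]`. The step drawn here, read from left to right, is a loss of dinitrogen from a 2,5-disubstituted tetrazole to a nitrile imine.

The reactant, `C[c:9]1[n:3][n:2][n:6](-c2ccc(-c3cccc(Cl)c3)cc2)[n:5]1`, holds a five-membered ring of one carbon and four nitrogens. C9 is the ring carbon, and it carries a methyl group. N6 is the ring nitrogen that carries the aryl substituent: a benzene ring joined to N6, with a second benzene ring at its para position, and on that second ring a chlorine meta to the link between the two rings. N2, N3 and N5 carry nothing beyond their ring bonds.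

Now walk round the ring: C9 is bonded to N3, N3 to N2, N2 to N6, N6 to N5, and N5 to C9. N2 and N3 are therefore neighbours, flanked by C9 on one side and N6 on the other, while N5 stands between C9 and N6.

Two bonds of the ring break: C9-N3 and N6-N2. Those two breaks free the N2 and N3 pair from the ring, and N2-N3 is drawn as a triple bond in `N#N`. The other product is the open chain `C[C:9]#[N+:5][N-:6]c1ccc(-c2cccc(Cl)c2)cc1`, in which C9 has a triple bond to N5. There N5 bears a formal positive charge and N6, still joined to N5 and to its aryl substituent, bears a formal negative charge.

On geometries from B3LYP-D3(BJ)/def2-SVP throughout: electronic energies in the gas phase, with barriers from the minimum at the reactant end of the path. From B3LYP-D3(BJ)/def2-SVP to ωB97M-V/def2-TZVP this step's barrier goes from 38.7 kcal/mol to 46.5 kcal/mol: by +7.8 kcal/mol. Among the 40 steps of its class computed alike the median move is +7.5 kcal/mol; between +7.2 kcal/mol and +7.8 kcal/mol lie eight of ten: this step lies at the upper edge of that span. A next step of this class computed alike: its barrier at B3LYP-D3(BJ)/def2-SVP plus the class's median, give or take 0.3 kcal/mol, is what to expect at ωB97M-V/def2-TZVP: it held in eight of ten or more of these steps. For this step the sum is 46.2 kcal/mol and the barrier at ωB97M-V/def2-TZVP 46.5 kcal/mol: 0.3 kcal/mol apart, within the allowance.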